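`O=C[C:7]([CH:8]=[CH2:2])=[CH2:3].C1CC1[CH:9]=[S:1]>>O=C[C:7]1=[CH:8][CH2:2][S:1][C@@H:9](C2CC2)[CH2:3]1`

`N#C[C:7]([CH:8]=[CH2:2])=[CH2:3].C1CC1[CH:9]=[S:1]>>N#C[C:7]1=[CH:8][CH2:2][S:1][C@@H:9](C2CC2)[CH2:3]1`

The two reactions drawn here belong to one class: read from left to right, each is a hetero-Diels-Alder reaction of a diene with a thiocarbonyl compound.

The single change between the two structures is the group on C7: a formyl group in the formyl member, a cyano group in the cyano member. Each diene is a four-carbon chain running C3, C7, C8, C2, with C3-C7 and C8-C2 as its double bonds and C7-C8 as the single bond between them. The partner in both members is one thiocarbonyl compound, in which C9 is doubly bonded to S1 and carries a cyclopropyl group. Two bonds form, C3-C9 and C2-S1. No bond breaks outright: C3-C7, C8-C2 and C9-S1 each drop to a single bond, and C7-C8 rises to a double bond. C7 is an inner carbon of the diene and forms neither new bond. It stands directly next to C3, an atom of the new bond C3-C9, and two bonds from C2, with C8 between them. Each product is a six-membered ring of five carbons and one sulfur, in the sequence C7, C8, C2, S1, C9, C3. The formyl or cyano group stands on C7, a carbon of the ring's double bond, and the cyclopropyl group stands on C9, the ring carbon bonded to S1 and C3.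

Gaps of 1.0 kcal/mol or less are left uncalled; all barriers here are electronic energies from one level, B3LYP-D3(BJ)/def2-SVP; no structure is optimised anew in the solvent model: the geometries are the gas-phase ones; either member's barrier starts from the separated molecules. The members are compared by their exo transition states, and the endo ones are left out. In the gas phase the barrier is 4.7 kcal/mol for the formyl member and 6.2 kcal/mol for the cyano member, a gap of 1.5 kcal/mol with the formyl member as the lower. The formyl member's barrier stands at 5.8 kcal/mol and the cyano member's at 6.9 kcal/mol in a conductor-like polarizable continuum model of acetonitrile; the gap is 1.1 kcal/mol, and the lower barrier is the formyl member's. With the change of medium the formyl member's barrier moves by +1.1 kcal/mol and the cyano member's by +0.7 kcal/mol; with its sign, as the cyano member's barrier less the formyl member's, the gap reads +1.5 kcal/mol and then +1.1 kcal/mol: a move of 0.4 kcal/mol. Among 80 counted pairs that 107 reactions of the class form, a single barrier moves by a median of 0.8 kcal/mol, the gap of a pair by a median of 0.4 kcal/mol, signs left aside; eight of ten gaps stay within 0.7 kcal/mol; of the 57 pairs whose gap is called in the gas phase, the order in the conductor-like model of acetonitrile is the same in 55, the reverse in none and too close to call in 2; this pair is among those counted. For a further pair of this class, the gap in the gas phase carries over to the conductor-like model of acetonitrile as it is, within 0.7 kcal/mol in eight cases of ten; a single barrier is another matter: its median move, 0.8 kcal/mol, is at least twice the gap's, 0.4 kcal/mol; what is counted is what the change of medium does to a pair's gap, not the error of the continuum model. Worked on this pair: a move of 0.4 kcal/mol, within the allowance of 0.7 kcal/mol; the pair's order holds: the formyl member has the lower barrier in the gas phase and in the conductor-like model of acetonitrile.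

How often such an estimate holds was counted on some computed cases of the class; for further cases it may hold less often.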